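In `C[CH:7]=[C:9]=O.FC(F)C[CH:4]=[O:5]>>C[C@@H:7]1[C:9](=O)[O:5][C@@H:4]1CC(F)F`, a methyl group and one hydrogen sit on C7 of the ketene, and C4 of the aldehyde carries one hydrogen and a methylene group that leads on to a difluoromethyl group. As drawn, from left to right, this step is a [2+2] cycloaddition of a ketene with a carbonyl compound to a beta-lactone. The left side holds two molecules. One is the ketene `C[CH:7]=[C:9]=O`, in which C9 has a double bond to C7 and a double bond to its own oxygen and carries nothing else. The other is the aldehyde `[O:5]=[CH:4]CC(F)F`, an open chain in which C4 has a double bond to O5 and the two fluorine atoms stand on the carbon two bonds away from C4. The right side is one molecule, `C[C@@H:7]1[C:9](=O)[O:5][C@@H:4]1CC(F)F`, a four-membered ring with one oxygen in it. On this side C7-C4 forms and C9-O5 forms as new bonds. C7-C9 drops to a single bond, and C4-O5 drops to a single bond. O5, the aldehyde oxygen, is now the ring oxygen between C9 and C4. C7 and C4 are stereocentres in the product, each drawn with a defined configuration. Electronic energies in the gas phase are used throughout; each reaction energy is taken between the separate, relaxed molecules of the two sides; one set of geometries, optimised at B3LYP-D3(BJ)/def2-SVP, serves both levels. For this step the calculation gives a reaction energy of -34.0 kcal/mol at M06-2X/def2-TZVP and of -35.6 kcal/mol at ωB97M-V/def2-TZVP: the reaction energy shifts by -1.6 kcal/mol. Among the 383 steps counted for this class, the same change of level shifts the reaction energy by -1.7 kcal/mol in the median, by -2.2 kcal/mol to -1.2 kcal/mol in eight of ten; this step, one of those counted, lies inside that span. On a further step of the class, take 1.7 kcal/mol off its reaction energy at M06-2X/def2-TZVP to estimate the one at ωB97M-V/def2-TZVP, with a margin of 0.5 kcal/mol, as far as that span reaches from the median; such a margin covers the move from one level to the other and says nothing of the error left at the second. For this step the rule yields -34.0 kcal/mol less 1.7 kcal/mol, that is -35.7 kcal/mol; the value computed at ωB97M-V/def2-TZVP is -35.6 kcal/mol; 0.1 kcal/mol apart, inside the margin.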